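`COCCC[S@@H+:3][SiH2-:9]`

The bonds to make and break are Si9-H3 and S3-H3, in the reaction `COCCC[S@@H+:3][SiH2-:9]>>COCCC[S:3][SiH3:9]`. As drawn, from left to right, this step is a shift of a hydrogen from sulfur to silicon in the Lewis adduct of a silylene with a single thiol molecule, the second half of the insertion into the S-H bond, computed in the gas phase. The reactant `COCCC[SH+:3][SiH2-:9]` carries formal charges on its two reacting atoms: a plus on S3 and a minus on Si9. S3 has three partners: H3, Si9 and a straight three-carbon chain whose far end bears a methoxy group. It is drawn as a stereocentre with a set configuration. Si9 carries two hydrogens besides its bond to S3. In the product `COCCC[S:3][SiH3:9]` neither atom is charged. Si9-H3 is the new bond, giving Si9 three hydrogens, and S3-H3 is lost, leaving S3 with two partners, the chain and Si9. A solvent model enters by single points alone, on the geometries optimised in the gas phase; one level serves throughout, B3LYP-D3(BJ)/def2-SVP, and the energies are electronic; barriers are heights above the reactant at its lowest located minimum. This step's barrier is 18.2 kcal/mol in the gas phase and 19.8 kcal/mol in a conductor-like polarizable continuum model of toluene: a change of +1.6 kcal/mol. In the class as counted, 141 steps, eight of ten shifts lie from +1.5 kcal/mol to +2.4 kcal/mol, around a median of +2.0 kcal/mol; this step is one of the counted; it lies within that span. As for a further step of this class, add 2.0 kcal/mol to the value in the gas phase, and the result estimates that step's barrier in the conductor-like model of toluene, in most cases within 0.5 kcal/mol, the farthest that the span runs from its median; the margin tells how well the one medium's barrier can stand in for the other's, nothing on the continuum model's accuracy. Taking this step as the case, 18.2 kcal/mol plus 2.0 kcal/mol is 20.2 kcal/mol, while the conductor-like model of toluene gives 19.8 kcal/mol; the gap, 0.4 kcal/mol, lies inside the margin; had nothing been added, 1.6 kcal/mol would lie between the two.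

How often such an estimate holds was counted on some computed cases of the class; for further cases it may hold less often.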